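`C1C[C:3](=[N:5][OH:7])C1`

I start with the ring in which the bonds change. At the saddle point the reacting atoms N5, O7 and H7 form a ring of three atoms. I want to see where that ring comes from, so I read the structures.

The starting molecule is `C1C[C:3](=[N:5][OH:7])C1`. C3 belongs to a carbon ring of four atoms. C3 is drawn with a double bond to N5. N5 carries O7, and O7 carries H7. The product is `C1C[C+:3]([NH:5][O-:7])C1`. There the former H7 sits on N5, O7 bears a formal negative charge, and C3 bears a formal positive charge.

What has to happen? The hydrogen moves from oxygen to the neighbouring nitrogen. N5-H7 forms. O7-H7 breaks. N5-C3 drops to a single bond. N5 and O7 stay joined throughout, so H7 bridges two atoms that are already bonded. That closes the ring of three. I commit to this: one hydrogen shift, one step.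

Now the questions. How high is the barrier for this shift? How much does that number move when the functional and the basis set change while the geometries stay as they were found? What does the reaction energy do under the same change?

I fix the convention before any number: the level is B3LYP-D3(BJ)/def2-SVP in the gas phase and the energies are given in electronic energy, unless something else is named; a barrier is counted from the minimum at the reactant end of the path.

I take the geometry's own level as the reference. There the calculation gives a 55.8 kcal/mol barrier in electronic energy above the minimum at the reactant end of the path at B3LYP-D3(BJ)/def2-SVP in the gas phase. For the product side it gives a reaction energy of 10.5 kcal/mol in electronic energy between the minima at the two ends of the path at B3LYP-D3(BJ)/def2-SVP in the gas phase.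

Next functional, single points on those same structures. The calculation gives a 57.7 kcal/mol barrier in electronic energy above the minimum at the reactant end of the path at M06-2X/def2-TZVP//B3LYP-D3(BJ)/def2-SVP in the gas phase. As for the shift, going from B3LYP-D3(BJ)/def2-SVP to M06-2X/def2-TZVP//B3LYP-D3(BJ)/def2-SVP, in electronic energy in the gas phase, raises the barrier, counted from the minimum at the reactant end of the path, by 1.9 kcal/mol. The product side comes with a reaction energy of 14.2 kcal/mol in electronic energy between the minima at the two ends of the path at M06-2X/def2-TZVP//B3LYP-D3(BJ)/def2-SVP in the gas phase.

Then the third functional. The calculation gives a 57.6 kcal/mol barrier in electronic energy above the minimum at the reactant end of the path at ωB97M-V/def2-TZVP//B3LYP-D3(BJ)/def2-SVP in the gas phase. The product side comes with a reaction energy of 14.7 kcal/mol in electronic energy between the minima at the two ends of the path at ωB97M-V/def2-TZVP//B3LYP-D3(BJ)/def2-SVP in the gas phase. As for the shift, going from B3LYP-D3(BJ)/def2-SVP to ωB97M-V/def2-TZVP//B3LYP-D3(BJ)/def2-SVP, in electronic energy in the gas phase, raises the barrier, counted from the minimum at the reactant end of the path, by 1.8 kcal/mol.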